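`COC(OC)/[CH:2]=[CH:3]/[CH2:4][SiH3:1]`

Good morning, everyone; take a look at the chain before we touch any energy. You have three carbons in a row, C2, C3 and C4, and a double bond between C2 and C3. C4 is a methylene carbon, and it bears the silyl group, whose silicon you will hear called Si1 and which carries three hydrogens. C2 carries one hydrogen and, next to it, a carbon with two methoxy groups and one hydrogen of its own. C3 sits in the middle with one hydrogen and no other group.

Here is the step as drawn: `COC(OC)/[CH:2]=[CH:3]/[CH2:4][SiH3:1]>>COC(OC)[C@H:2]([CH:3]=[CH2:4])[SiH3:1]`. As drawn, from left to right, this step is a 1,3-silyl shift of an allylsilane.

Now compare the two sides, atom by atom. Silicon starts on C4 and is drawn on C2 on the right, so the Si1-C2 bond forms and the Si1-C4 bond breaks. The double bond has moved as well: C4-C3 rises to a double bond and C3-C2 drops to a single bond. On the right, C2 bears the silyl group and the carbon with the two methoxy groups, and C3 and C4 make up a vinyl group. The carbon with the two methoxy groups keeps them on both sides, and silicon keeps its three hydrogens. C2 has four different groups there, and the drawing fixes its configuration.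

Before we walk along the path, fix what the numbers will mean. Unless something else is named, an energy here is an electronic energy at B3LYP-D3(BJ)/def2-SVP in the gas phase, and a barrier is counted from the minimum at the reactant end of the path. Likewise, bond orders are Wiberg bond orders in the IAO basis and charges are IAO charges. The path has a single stage.

Start with Si1 and its two carbons, C2 and C4. At 25% of the stretch of the path in which the bonds change the electronic energy at B3LYP-D3(BJ)/def2-SVP in the gas phase is 34.7 kcal/mol above the minimum at the reactant end of the path, with Si1-C2 at 2.56 Å (bond order 0.07), Si1-C4 at 2.04 Å (0.69).

Where does the transition state lie? The transition state comes at 53% of the stretch of the path in which the bonds change. Judged by how far the bond changes have come at the transition state, 50% on average (under 40% early, over 60% late), the transition state is central; the per cent of the stretch says where it lies on the way, which is another measure.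

And how high is it? The calculation gives a 48.6 kcal/mol barrier in electronic energy above the minimum at the reactant end of the path at B3LYP-D3(BJ)/def2-SVP in the gas phase. Beside it stands a 46.5 kcal/mol barrier in electronic energy above the minimum at the reactant end of the path at ωB97M-V/def2-TZVP//B3LYP-D3(BJ)/def2-SVP in the gas phase.

Past the transition state, how do Si1-C2 and Si1-C4 stand? At 99% of the stretch of the path in which the bonds change the electronic energy at B3LYP-D3(BJ)/def2-SVP in the gas phase is 20.9 kcal/mol above the minimum at the reactant end of the path, with Si1-C2 at 1.97 Å (bond order 0.79), Si1-C4 at 2.75 Å (0.05). At 99% of that stretch the path is not yet at its end: the energy there lies 18.5 kcal/mol above the minimum at the product end of the path. For the whole step, the calculation finds a reaction energy of 2.4 kcal/mol in electronic energy between the minima at the two ends of the path at B3LYP-D3(BJ)/def2-SVP in the gas phase.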